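Let us take this case from the side of somebody who had less to go on than you will have in a moment. The forecaster could see the drawn structures, the list of bonds that change, and the method and medium that were asked for. No number of the calculation was in view. Here is the reaction with its labels: `[H]/N=[C:7](\[C:5](O)=[CH:9]/O)[CH2:6]O>>N=[C:7]=[C:5](O)[CH:9](O)[CH2:6]O`.

What do the structures alone tell you? In the reactant `[H]/N=[C:7]([CH2:6]O)\[C:5](O)=[CH:9]/O`, the hydroxymethyl carbon C6 is bonded to the imine carbon C7. In the product `N=[C:7]=[C:5](O)[CH:9](O)[CH2:6]O`, C6 is bonded to C9, the carbon that bears a hydroxyl group and a hydrogen. C6-C7 breaks and C6-C9 forms. C5 stands between C7 and C9, so the four reacting atoms C6, C7, C5 and C9 make up a ring of four at the saddle point.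

How did the forecast run from there? The forecaster reasoned that a saturated carbon would have to bridge C7 and C9 in a four-centre arrangement with poor orbital overlap. It reasoned that such a shift would carry a diradical flavour, and that this would keep the barrier in a high range whatever the substituents. The hydroxyl groups and the imine nitrogen were expected to help only a little. The forecaster judged the product side to be the less comfortable arrangement, and it reasoned that the transition state would therefore be central. The two partial bonds were expected to come out close to each other in length, with C6-C7 guessed as the shorter of the pair.

Now the saddle point itself. Its geometry shows 2.39 Å for C6-C9 and 2.17 Å for C6-C7 at the transition state. How far has each bond changed there? A word on the measure comes before the answer: charges are IAO charges and bond orders are Wiberg bond orders in the IAO basis, at B3LYP-D3(BJ)/def2-SVP on the data set's geometries. On the breaking bond and the forming bond: C6-C7 has made 61% of its change in bond order at the transition state, and C6-C9 has made 31% of its change in bond order. For the pair, on average the two forming and breaking bonds stand at 46% of their change in bond order. The two bonds of the relay carbon show a C5-C7 bond order of 1.48 and a C5-C9 bond order of 1.21.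

How high is the saddle point? For the energies you need the convention: the level is B3LYP-D3/TZVP in the gas phase and the energies are given in electronic energy, unless something else is named; a barrier is counted from the reactant as the data set optimised it on its own. The saddle point and the energies, at B3LYP-D3/TZVP, come from the RGD1 data set, which assigned the saddle point to this reaction with a trained classifier and reports no path followed from it at a DFT level; ours, on the data set's geometries, are the bond orders and charges, at B3LYP-D3(BJ)/def2-SVP. The calculation gives a barrier in electronic energy at B3LYP-D3/TZVP in the gas phase (above the reactant as the data set optimised it on its own) that comes to 80.4 kcal/mol. Between the two sides it gives a reaction energy of 8.7 kcal/mol in electronic energy at B3LYP-D3/TZVP in the gas phase (between the molecules of the two sides, each as the data set optimised it on its own). For the way back it gives a 71.7 kcal/mol reverse barrier in electronic energy at B3LYP-D3/TZVP in the gas phase (above the product as the data set optimised it on its own).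

That leaves the verdicts, item by item. On the position of the transition state: the blind forecast that the transition state would be central holds: the transition state is central. On the breaking bond: the blind forecast of 2.12 Å for C6-C7 at the transition state came out 0.05 Å too short, which counts as a hit. On the forming bond: the forecast of 2.22 Å for C6-C9 came out 0.17 Å too short. On the barrier: the blind forecast of 58.0 kcal/mol for the barrier in electronic energy at B3LYP-D3/TZVP in the gas phase (above the reactant as the data set optimised it on its own) came out 22.4 kcal/mol too low.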